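Question: by which bonds can `C=C/C=C/Cl` and `C=CC=O` join, how far have those bonds come at each transition state, and what barrier does each path show?

All four paths start from the same two molecules: `Cl/[CH:5]=[CH:3]/[CH:1]=[CH2:7]`, carrying chlorine on C5, and `O=C[CH:9]=[CH2:2]`, carrying the carbonyl group on C9. The fork lies in how the ends pair up. The four-carbon chain ends in C5 and C7, and the double bond of the other molecule joins C9 and C2. On the ortho paths C7-C2 and C5-C9 form, as in `Cl/[CH:5]=[CH:3]/[CH:1]=[CH2:7].O=C[CH:9]=[CH2:2]>>O=C[C@H:9]1[C@H:5](Cl)[CH:3]=[CH:1][CH2:7][CH2:2]1`. On the meta paths C7-C9 and C5-C2 form, as in `Cl/[CH:5]=[CH:3]/[CH:1]=[CH2:7].O=C[CH:9]=[CH2:2]>>O=C[C@H:9]1[CH2:7][CH:1]=[CH:3][C@H:5](Cl)[CH2:2]1`. With either pairing a ring of six carbons closes, C1-C3 rises to a double bond, and C7-C1, C3-C5 and C2-C9 each drop to a single bond.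

Each pairing then goes by two names, exo and endo, with the same bonds changing. The exo ortho path leads to `O=C[C@@H]1CCC=C[C@H]1Cl`, the endo ortho path to `O=C[C@H]1CCC=C[C@H]1Cl`, the exo meta path to `O=C[C@H]1CC=C[C@H](Cl)C1` and the endo meta path to `O=C[C@@H]1CC=C[C@H](Cl)C1`. In all four transition states the reacting atoms form a ring of six atoms, and the carbonyl group on C9 is s-cis to the reacting C2-C9 double bond. Two things are open. Which new bond has come further on each path? What barrier does each path have?

The bond orders are of Wiberg's kind, in the IAO basis and the charges are IAO charges, at B3LYP-D3(BJ)/def2-SVP. Take the exo ortho path. C7-C2 has covered 46% of the way to its product bond order at the transition state of the exo ortho path, and C5-C9 has covered 22% of the way to its product bond order. Energies are given in electronic energy at ωB97M-V/def2-TZVP//B3LYP-D3(BJ)/def2-SVP in the gas phase, unless something else is named, and a barrier is counted from the separated molecules. This path shows a barrier on the exo ortho path of 17.2 kcal/mol in electronic energy above the separated molecules at ωB97M-V/def2-TZVP//B3LYP-D3(BJ)/def2-SVP in the gas phase.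

The endo ortho path makes the same two bonds. C7-C2 has covered 46% of the way to its product bond order at the transition state of the endo ortho path, and C5-C9 has covered 19% of the way to its product bond order. Here the calculation gives a barrier on the endo ortho path of 16.3 kcal/mol in electronic energy above the separated molecules at ωB97M-V/def2-TZVP//B3LYP-D3(BJ)/def2-SVP in the gas phase.

The exo meta path pairs the ends the other way. C7-C9 has covered 27% of the way to its product bond order at the transition state of the exo meta path, and C5-C2 has covered 43% of the way to its product bond order. This path has a barrier on the exo meta path of 18.2 kcal/mol in electronic energy above the separated molecules at ωB97M-V/def2-TZVP//B3LYP-D3(BJ)/def2-SVP in the gas phase.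

The endo meta path makes those same two bonds. C7-C9 has covered 26% of the way to its product bond order at the transition state of the endo meta path, and C5-C2 has covered 42% of the way to its product bond order. It comes to a barrier on the endo meta path of 17.5 kcal/mol in electronic energy above the separated molecules at ωB97M-V/def2-TZVP//B3LYP-D3(BJ)/def2-SVP in the gas phase.

Now the ortho pair side by side: the barrier in electronic energy above the separated molecules at ωB97M-V/def2-TZVP//B3LYP-D3(BJ)/def2-SVP in the gas phase of the exo ortho path and that of the endo ortho path lie 0.9 kcal/mol apart, which counts as about the same. The endo ortho path and the exo ortho path lie too close to name a winner. Turning to the meta paths, from the endo ortho path to the endo meta path the barrier in electronic energy above the separated molecules at ωB97M-V/def2-TZVP//B3LYP-D3(BJ)/def2-SVP in the gas phase goes up by 1.2 kcal/mol, from 16.3 kcal/mol to 17.5 kcal/mol. Next, from the endo ortho path to the exo meta path the barrier in electronic energy above the separated molecules at ωB97M-V/def2-TZVP//B3LYP-D3(BJ)/def2-SVP in the gas phase goes up by 1.9 kcal/mol, from 16.3 kcal/mol to 18.2 kcal/mol. Within the meta pair, the barrier in electronic energy above the separated molecules at ωB97M-V/def2-TZVP//B3LYP-D3(BJ)/def2-SVP in the gas phase on the endo meta path, 17.5 kcal/mol, and that on the exo meta path, 18.2 kcal/mol, are about the same. Across the two exo paths, the barrier in electronic energy above the separated molecules at ωB97M-V/def2-TZVP//B3LYP-D3(BJ)/def2-SVP in the gas phase on the exo meta path, 18.2 kcal/mol, and that on the exo ortho path, 17.2 kcal/mol, are about the same.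

What sets the transition states apart? One question is how the two new bonds stand to each other. On the ortho paths, at the transition state of the exo ortho path, C5-C9 is less advanced than C7-C2, and at the transition state of the endo ortho path, C5-C9 is less advanced than C7-C2. On the meta paths, at the transition state of the exo meta path, C7-C9 is less advanced than C5-C2, and at the transition state of the endo meta path, C7-C9 is less advanced than C5-C2.

What charge does the carbon bearing chlorine carry at each transition state? The ortho paths have C5 with a charge of -0.13 e at the transition state of the exo ortho path and C5 with a charge of -0.14 e at the transition state of the endo ortho path. The meta paths have C5 with a charge of -0.11 e at the transition state of the exo meta path and C5 with a charge of -0.11 e at the transition state of the endo meta path.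

As for the place of the saddle point along the way, the transition state is early in all four paths.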